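`CC(=O)N(C)[C:3]1=[CH:5][CH2:6][O:4][S@:1](=O)[CH2:7]1>>CC(=O)N(C)[C:3]([CH:5]=[CH2:6])=[CH2:7].O=[S:1]=[O:4]`

`O=[S@@:1]1[CH2:7][CH:3]=[CH:5][CH2:6][O:4]1>>O=[S:1]=[O:4].[CH2:7]=[CH:3][CH:5]=[CH2:6]`

The two reactions drawn here belong to one class: read from left to right, each is a retro-hetero-Diels-Alder loss of sulfur dioxide from a sultine to a diene.

The single change between the two structures is the group on C3: the acetyl(methyl)amino member carries there a nitrogen that bears one methyl group and one acetyl group, and the hydrogen member carries a hydrogen atom. Apart from this group, the two rings are built from the same atoms. Each reactant is a six-membered ring of S1, O4, C6, C5, C3 and C7. S1 bears a second oxygen outside the ring, C3 and C5 share the ring's carbon-carbon double bond, and C6 and C7 are methylene carbons. In both reactions C7-S1 and C6-O4 break, and no new bond between separate atoms forms. C7-C3 rises to a double bond, C5-C6 rises to a double bond, and C3-C5 drops to a single bond. O4-S1 rises to a double bond. The changed group sits on C3, which keeps all its neighbours and is bonded to C7, the carbon whose bond to S1 breaks. The hydrogen member gives butadiene, and the acetyl(methyl)amino member gives a butadiene with the group on the inner carbon C3. Each also releases sulfur dioxide, which holds S1, O4 and the second oxygen.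

Which barrier is the lower is said only for gaps over 1.0 kcal/mol; a barrier means, for both members, the height above the reactant at its lowest located minimum; each structure is the one optimised at B3LYP-D3(BJ)/def2-SVP, whatever the level of its energy; every barrier below is an electronic energy in the gas phase. Each member's transition state is the exo one; the endo paths are not compared here. At B3LYP-D3(BJ)/def2-SVP the barrier is 19.0 kcal/mol for the acetyl(methyl)amino member and 21.2 kcal/mol for the hydrogen member: the acetyl(methyl)amino member has the lower one, by 2.2 kcal/mol. At ωB97M-V/def2-TZVP the calculation gives 23.5 kcal/mol for the acetyl(methyl)amino member and 27.0 kcal/mol for the hydrogen member; the gap is 3.5 kcal/mol, and the lower barrier is the acetyl(methyl)amino member's. With the change of level the acetyl(methyl)amino member's barrier moves by +4.5 kcal/mol and the hydrogen member's by +5.8 kcal/mol; taken as the hydrogen member's barrier less the acetyl(methyl)amino member's, the gap is +2.2 kcal/mol at B3LYP-D3(BJ)/def2-SVP and +3.5 kcal/mol at ωB97M-V/def2-TZVP, a move of 1.3 kcal/mol. Across 240 counted pairs of 221 reactions in this class, the median size of a barrier's move is 5.6 kcal/mol, that of a gap's move 0.4 kcal/mol; 1.2 kcal/mol or less holds for eight of ten gaps; 117 of the pairs have a gap that is called at B3LYP-D3(BJ)/def2-SVP: at ωB97M-V/def2-TZVP the order is kept in 87 of these, turned round in 1 and too close to call in 29; the count holds this pair too. Turning to a further pair of the class, the gap at ωB97M-V/def2-TZVP is usually found within 1.2 kcal/mol of the gap at B3LYP-D3(BJ)/def2-SVP; a single barrier is another matter: its median move, 5.6 kcal/mol, is at least twice the gap's, 0.4 kcal/mol; these numbers leave aside how near either level comes to the truth. For this pair the gap's move is 1.3 kcal/mol: beyond the 1.2 kcal/mol of eight in ten; the order of the two holds, with the acetyl(methyl)amino member the lower at B3LYP-D3(BJ)/def2-SVP as at ωB97M-V/def2-TZVP.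

How often such an estimate holds was counted on some computed cases of the class; for further cases it may hold less often.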